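`[CH:8]#[N+:2][O-:4].O=C(c1ccco1)[CH:3]=[CH2:7]`

Student: What changes, atom by atom, between the two sides of this step?

Tutor: Look at the groups first, as drawn: C8 bears one hydrogen, C7 is an unsubstituted methylene end, and C3 bears one hydrogen and a carbonyl group that links it to a furan ring: `[CH:8]#[N+:2][O-:4].O=C(c1ccco1)[CH:3]=[CH2:7]>>O=C(c1ccco1)[C@H:3]1[CH:8]=[N:2][O:4][CH2:7]1`. As drawn, from left to right, this step is a 1,3-dipolar cycloaddition of a nitrile oxide to an alkene. On the left stand two molecules. The nitrile oxide is a chain of three heavy atoms: C8 is triple-bonded to N2, which bears the formal positive charge, and N2 is bound to O4, which bears the formal negative charge. The other molecule is a ketone; its carbonyl carbon joins the furan at the ring carbon next to the ring oxygen, and C3 is double-bonded to C7. On the right stands one molecule, in which a ring of five atoms runs C3, C8, N2, O4, C7 and back to C3. The new bonds are C8-C3 and O4-C7. C3-C7 drops to a single bond, and C8-N2 drops to a double bond. No bond breaks outright in the drawing. N2 and O4 carry no formal charge on the right, and C3 is drawn as a stereocentre.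

Only the level of the energy changes: the geometries are those of B3LYP-D3(BJ)/def2-SVP; reaction energies are differences between the separate, relaxed molecules of the two sides; electronic energies in the gas phase are used throughout. This step's reaction energy is -35.8 kcal/mol at B3LYP/def2-SVP and -40.7 kcal/mol at B3LYP-D3(BJ)/def2-SVP; that is a shift of -4.9 kcal/mol. For this class (1,539 counted steps), the median shift is -7.3 kcal/mol, with eight of ten between -8.8 kcal/mol and -5.9 kcal/mol; this step, one of those counted, lies over that span. Given a further step of the class, the estimate of the reaction energy at B3LYP-D3(BJ)/def2-SVP is the value at B3LYP/def2-SVP less 7.3 kcal/mol, usually to within 1.5 kcal/mol (how far the span above reaches from its median); that margin is on the change of level alone. For this step the rule yields -35.8 kcal/mol less 7.3 kcal/mol, that is -43.1 kcal/mol; the calculation at B3LYP-D3(BJ)/def2-SVP has -40.7 kcal/mol; 2.4 kcal/mol apart, outside the margin.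

How often such an estimate holds was counted on some computed cases of the class; for further cases it may hold less often.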